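`[CuH:3]<-1(<-[C]2N(c3c(C)cc(cc3C)C)C=CN2c2c(C)cc(C)cc2C)<-[CH:1](Cn2nc([C@H]3CCCNC3)cn2)=[CH2:4]1`

Next to copper Cu3 in the starting complex sit a hydrogen H3, the alkene carbons C1 and C4, held side-on, and a ring carbon of the supporting ligand: `[CuH:3]<-1(<-[C]2N(c3c(C)cc(cc3C)C)C=CN2c2c(C)cc(C)cc2C)<-[CH:1](Cn2nc([C@H]3CCCNC3)cn2)=[CH2:4]1>>[Cu:3](<-[C]1N(c2c(C)cc(cc2C)C)C=CN1c1c(cc(C)cc1C)C)[CH2:4][CH2:1]Cn1nc(cn1)[C@@H]1CNCCC1`. In the starting complex Cu3 carries a dimesityl imidazolylidene carbene. C4 is a terminal methylene carbon, and C1 carries a methylene link to a nitrogen of an aromatic ring with several nitrogen atoms; that ring in turn carries a saturated ring with a free amine nitrogen. Both of these rings stay unchanged across the drawing, and the carbene stays on Cu3. The change drawn is an insertion of an alkene into a copper-hydrogen bond that leaves copper on the end carbon. In the drawing C1-H3 forms while Cu3-H3 and Cu3-C1 break. Which alkene carbon ends up on Cu3? The drawing set the direction of addition, the calculation did not choose it, and the direction that puts Cu3 on C1 is not told here. OrbMol v2 (a neural network potential) gave both geometries and energies; the potential was trained to reproduce ωB97M-V/def2-TZVPD, and geometries and energies carry a correction from a small network, which learned at that level from related steps but from none that leave copper on the end carbon. Does the hydride reach the alkene before any other group of the molecule? Whether the hydride would take another group of the molecule first was not examined. Which spin state describes the complex along the step? The complex was computed as a singlet throughout.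

The atoms that move set the lengths to follow, and Cu3 and H3 come first. In the starting form Cu3-H3 is 1.57 Å, at the top of the barrier 1.63 Å. The hold of the metal on the alkene comes next. In the starting form Cu3-C1 is 2.02 Å, at the top of the barrier 2.03 Å. The forming link has a single entry. At the top of the barrier C1-H3 is 1.59 Å. The link between the alkene carbons has its own pair of values. In the starting form C1-C4 is 1.38 Å, at the top of the barrier 1.44 Å. In the final form Cu3 holds the carbene and C4, C1 carries the former H3, and C1-C4 remains in place. No bond lengths are quoted for the end, as too few were checked.

The energies complete the picture of the step. Barriers count from the starting form, in gas-phase electronic energy. The insertion has a barrier that comes to 14.5 kcal/mol. The barrier rests on a single initial conformer. Counted from the start, the final form is 22.4 kcal/mol lower. The product complex faces a return barrier of 36.9 kcal/mol. The electronic energies hold no zero-point energy, while a hydrogen moves in this step.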